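`C[CH2:5][NH:2]O.N=[C:7]=[O:4]`

The nitrogen N2 of `C[CH2:5][NH:2]O` bears a hydroxyl group, a hydrogen and an ethyl group, attached through its methylene carbon C5; the other neighbours of C5 are two hydrogens and a methyl group. This molecule is a hydroxylamine with an ethyl group on its nitrogen. The second molecule, `N=[C:7]=[O:4]`, is isocyanic acid: its central carbon C7 has a double bond to O4 and a double bond to a nitrogen that carries one hydrogen, and C7 bears no further group. O4 is a terminal oxygen with no other neighbour. Neither molecule has a ring or a formal charge as drawn. The step is `C[CH2:5][NH:2]O.N=[C:7]=[O:4]>>[H]/N=[C:7](/[O:4][CH2:5]C)[NH:2]O`. By its class are meant the steps of two public data sets, computed anew, that share its pattern of bonds formed, broken and changed in order between the same elements. Two bonds form in this step: N2-C7 joins the nitrogen of the hydroxylamine to the central carbon of isocyanic acid, and C5-O4 joins the methylene carbon to the oxygen of isocyanic acid. One bond breaks: C5-N2, which holds the ethyl group on nitrogen in the reactant. C7-O4 drops to a single bond. The nitrogen-oxygen bond of the hydroxylamine and the carbon-nitrogen double bond of isocyanic acid stand on both sides of the drawn reaction, and no hydrogen changes its atom. New in the product are an ethoxy group on C7, with O4 now bearing the ethyl group, and a bond from C7 to N2, which still carries its hydroxyl group and its hydrogen. At the saddle point the reacting atoms N2, C7, O4 and C5 form a ring of four atoms. Both barriers are electronic energies in the gas phase, counted from the separated molecules, on geometries from B3LYP-D3(BJ)/def2-SVP. At M06-2X/def2-TZVP this step's barrier is 72.1 kcal/mol, at ωB97M-V/def2-TZVP 69.4 kcal/mol: a move by -2.7 kcal/mol. The class's own record, 121 steps computed alike: a median move of -1.0 kcal/mol, eight of ten from -2.4 kcal/mol to -0.1 kcal/mol: this step lies under the lower end of that span. In eight of ten or more of these steps the class's median, added to the barrier at M06-2X/def2-TZVP, gave the barrier at ωB97M-V/def2-TZVP to within 1.4 kcal/mol: on a next step of the class computed alike allow for that much. For this step the sum did not come within the allowance: 71.1 kcal/mol, 1.7 kcal/mol from its barrier at ωB97M-V/def2-TZVP; without the median added the miss is 2.7 kcal/mol; this step is itself among the 121 steps counted.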